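How high is the barrier of this step, and what does its transition state look like?

That deserves a patient answer, and we can begin with what the forecaster could see and what it could not. The forecaster saw the structures, the bonds that change, the level, the medium and what was asked, and it saw no number of the calculation. So let us look at what it looked at. Here is the step as drawn, with labels on the reacting atoms: `O=[N+]([O-])c1cccc(-c2cn[c:1]([N:8]=[N+:2]=[N-:9])[n:5]c2)c1>>O=[N+]([O-])c1cccc(-c2cn[c:1]3[n:8][n:2][n:9][n:5]3c2)c1`.

The left-hand structure has two six-membered rings joined by a single bond, one a benzene ring with a nitro group and the other a ring with two nitrogens. The right-hand structure has a five-membered ring fused to that second ring. In the reactant C1 carries the azide chain, which runs N8, N2, N9, and N5 is the ring nitrogen bonded to C1. The ring carbon across from C1 carries the nitrophenyl group. On the right N9 is bonded to N5, so N5-N9 is the one new bond.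

The step drawn here, read from left to right, is an azide-tetrazole ring closure.

What would someone with only this in hand say? The forecaster reasoned that the azide would have to bend and rotate until N9 pointed at N5. It reasoned that the lone pair on N5 would then be delivered into N9. The forecaster expected the nitrophenyl group to withdraw electron density from the ring. That withdrawal should make the lone pair on N5 less available and raise the barrier somewhat. The forecaster reasoned that the same withdrawal would make the azide terminus a slightly better acceptor. It judged that this would partly compensate. The forecaster also expected an entropic cost for freezing the azide into its reactive arrangement. The forecaster guessed its figure for the barrier from these effects. The forecaster pictured the new bond as partly formed at the transition state. It reasoned that the N5-N9 distance would lie between the contact in the reactant and the short bond in the product. The forecaster concluded that this distance and an intermediate bending of the azide would make the transition state central.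

Now to the calculation, taking the closing bond as our way in. The path runs in one stage. The closed ring has an N5-N9 distance of 1.35 Å at the product end of the path. The calculation locates a saddle point with a single imaginary frequency of 313i cm-1, and there the structure has an N5-N9 distance of 1.93 Å at the transition state. The forecast of 2.00 Å for N5-N9 was 0.07 Å too long, which counts as a hit.

How far have the bonds come by that point? For this question, the bond orders are of Wiberg's kind, in the IAO basis and the charges are IAO charges, at B3LYP-D3(BJ)/def2-SVP. The structure carries N5-N9 with a bond order of 0.48 at the transition state, along with C1-N8 with a bond order of 1.22 and N2-N9 with a bond order of 2.07. N5-N9 has made 40% of its change in bond order. The blind forecast that the transition state would be central does not hold: this is an early transition state.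

What about the charges at the two ends of the new bond? The computed values are a charge of -0.32 e on N5 at the reactant end of the path and a charge of -0.19 e on N5 at the transition state. The partner atom has a charge of -0.11 e on N9 at the reactant end of the path and a charge of -0.05 e on N9 at the transition state.

That leaves the energy, your first question. For the climb, what follows is free energy (low modes after Grimme, 1 M) at ωB97M-V/def2-TZVP on geometries from B3LYP-D3(BJ)/def2-SVP in the gas phase wherever nothing else is named, with each barrier counted from the minimum at the reactant end of the path. The step comes with a reaction energy of 3.5 kcal/mol in free energy (low modes after Grimme, 1 M) between the minima at the two ends of the path at ωB97M-V/def2-TZVP//B3LYP-D3(BJ)/def2-SVP in the gas phase. Now the barrier itself. The barrier in free energy (low modes after Grimme, 1 M) above the minimum at the reactant end of the path in the gas phase, always with the saddle point and the minima on both sides as optimised at B3LYP-D3(BJ)/def2-SVP, comes to 25.3 kcal/mol at B3LYP-D3(BJ)/def2-SVP, 25.1 kcal/mol at B3LYP-D3(BJ)/def2-TZVP, 27.1 kcal/mol at M06-2X/6-311+G(d,p), 25.5 kcal/mol at ωB97X-D/6-311+G(d,p) and 24.4 kcal/mol at ωB97M-V/def2-TZVP. The blind forecast of 22.5 kcal/mol for the barrier in free energy (low modes after Grimme, 1 M) above the minimum at the reactant end of the path at ωB97M-V/def2-TZVP//B3LYP-D3(BJ)/def2-SVP in the gas phase was 1.9 kcal/mol too low, which counts as a hit.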